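In `C/[N:7]=[N+:8](\C)[N-:9]C(=O)C(F)(F)F.COC(=O)C[C:1]#[CH:2]>>COC(=O)C[C:1]1=[CH:2][N:9](C(=O)C(F)(F)F)[N:8](C)[N:7]1C` two bonds have to be made, N7-C1 and N9-C2, and two drawn bonds give up order: N7-N8 drops to a single bond, and C1-C2 drops from a triple to a double bond. The step drawn here, read from left to right, is a 1,3-dipolar cycloaddition of an azimine to an alkyne.

Start with the azimine `C/[N:7]=[N+:8](\C)[N-:9]C(=O)C(F)(F)F` and walk along its chain of three nitrogens. N7 carries a methyl group and is drawn with a double bond to N8. N8, the middle nitrogen, carries a methyl group of its own and the formal plus charge. N9, at the other end of the chain, carries the formal minus charge and a trifluoroacetyl group. The carbonyl carbon of that group is bonded directly to N9, and the trifluoromethyl group stands on that carbonyl carbon.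

The alkyne `[CH:2]#[C:1]CC(=O)OC` is a terminal one. C2 is the end carbon and carries a hydrogen. C1 is the inner carbon and carries a methylene group, and that methylene group is bonded to the carbonyl carbon of a methyl ester. One saturated carbon therefore stands between C1 and the ester group.

The two ends of the azimine meet the two ends of the alkyne: N7 bonds to the inner carbon C1, and N9 bonds to the end carbon C2. N8 takes on no new partner and stays between N7 and N9. The substituents stay where they are: a methyl group on N7, a methyl group on N8, the trifluoroacetyl group on N9, the methylene group on C1 and the hydrogen on C2. Neither carbonyl group takes part in the bonds that change.

The product `COC(=O)C[C:1]1=[CH:2][N:9](C(=O)C(F)(F)F)[N:8](C)[N:7]1C` has a five-membered ring made of three nitrogens and two carbons. As drawn, it carries no formal charges, and each ring nitrogen has three single bonds. The one double bond in the ring is C1-C2. Walking round the ring, the atoms run C1, C2, N9, N8, N7 and back to C1.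

Energies are electronic, at B3LYP-D3(BJ)/def2-SVP in the gas phase, counted from the complex of the two partners; how far a bond has come means the share made of its change in Wiberg bond order between the path's two ends. The step has a barrier of 17.8 kcal/mol and a reaction energy of -45.2 kcal/mol. The saddle point has N7-C1 at 2.07 Å (bond order 0.40) and N9-C2 at 2.13 Å (bond order 0.34). The 158 steps of its class, computed alike, have a median of 30% for how far the two forming bonds have come at the saddle point, and eight of ten lie between 28% and 32%; here it is 34% on the mean: this step lies over the upper end of that span. Halved at the median of their reaction energies, -51.5 kcal/mol, these steps show a median of 29% at the saddle points of the more downhill half and of 30% in the other half: within a point of each other: in this class the two halves do not part; this step is of the less downhill half. From class to class: of the 87 classes computed alike, the third whose median reaction energies are the most downhill (-107.9 kcal/mol to -31.5 kcal/mol) has its classes' saddle points at a median of 27%, the middle third 39%, the third at the uphill end (-9.5 kcal/mol to +39.7 kcal/mol) 51%; this step's class, at -51.5 kcal/mol, is of the first third; for related steps textbooks know this direction, the more downhill the earlier the saddle point, as the Hammond postulate. Eight of ten or more of the steps of this step's class keep within 2 points of its median; allow for as much on a next step of the class.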